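`COC[N:6]=[N+:5]=[N-:7].CC[C:3](C)=[CH2:2]`

Two bonds have to be made here, N6-C2 and N7-C3, and none is broken outright. The azide `COC[N:6]=[N+:5]=[N-:7]` carries its methoxymethyl group on N6, with N5 in the middle and N7 at the open end. The alkene `[CH2:2]=[C:3](C)CC` has a bare methylene end, C2, and a carbon, C3, that bears a methyl and an ethyl group. In the product `CC[C@@:3]1(C)[CH2:2][N:6](COC)[N:5]=[N:7]1` the substituted nitrogen N6 is joined to the methylene carbon C2, and the terminal nitrogen N7 is joined to C3. As drawn, C2-C3 drops to a single bond and so does N6-N5, while N5 and N7 keep a double bond between them. The product ring holds five atoms, three nitrogens and two carbons, and C3 becomes a stereocentre in it.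

At the saddle point the reacting atoms form a ring of five atoms, N6, N5, N7, C3 and C2. Its geometry, like those of the two starting molecules and of the product, was optimised at B3LYP-D3(BJ)/def2-SVP, and any other level named below is an energy evaluated on those structures.

What does a chemist want from such a result? How high is the climb from the two separate molecules to this saddle point, and what does the ring closure give back? And how does the answer read when the level is changed?

A word on conventions comes at this point: what follows is electronic energy at B3LYP-D3(BJ)/def2-SVP in the gas phase wherever nothing else is named, with each barrier counted from the separated molecules. For the climb, the optimisation level itself gives a 15.3 kcal/mol barrier in electronic energy above the separated molecules at B3LYP-D3(BJ)/def2-SVP in the gas phase. The product side comes out as a -30.8 kcal/mol reaction energy in electronic energy between the separate, relaxed molecules of the two sides at B3LYP-D3(BJ)/def2-SVP in the gas phase.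

Next in line is the Minnesota level. The same saddle point now shows a 19.0 kcal/mol barrier in electronic energy above the separated molecules at M06-2X/6-31G(d)//B3LYP-D3(BJ)/def2-SVP in the gas phase. As for the difference, set against B3LYP-D3(BJ)/def2-SVP, M06-2X/6-31G(d)//B3LYP-D3(BJ)/def2-SVP raises the barrier, counted from the separated molecules, by 3.6 kcal/mol, both in electronic energy in the gas phase. For the ring closure this level has a -38.4 kcal/mol reaction energy in electronic energy between the separate, relaxed molecules of the two sides at M06-2X/6-31G(d)//B3LYP-D3(BJ)/def2-SVP in the gas phase.

The remaining level is the range-separated one. Here the result is a 20.6 kcal/mol barrier in electronic energy above the separated molecules at ωB97X-D/6-311+G(d,p)//B3LYP-D3(BJ)/def2-SVP in the gas phase. The ring closure is a -34.5 kcal/mol reaction energy in electronic energy between the separate, relaxed molecules of the two sides at ωB97X-D/6-311+G(d,p)//B3LYP-D3(BJ)/def2-SVP in the gas phase. For the barrier, set against B3LYP-D3(BJ)/def2-SVP, ωB97X-D/6-311+G(d,p)//B3LYP-D3(BJ)/def2-SVP raises the barrier, counted from the separated molecules, by 5.3 kcal/mol, both in electronic energy in the gas phase.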